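`C[C:2](/[CH:9]=[CH:1]/C1CC1)=[N+:4]=[N-:8]`

C2 carries the methyl group and the diazo unit, in which N4 bears the formal positive charge and the terminal N8 the formal negative charge. C2 is also bonded to C9, and C9 is doubly bonded to C1, the alkene carbon that carries the cyclopropyl group. The step as drawn is `C[C:2](/[CH:9]=[CH:1]/C1CC1)=[N+:4]=[N-:8]>>C[C:2]1=[CH:9][C@H:1](C2CC2)[N:8]=[N:4]1`. As drawn, from left to right, this step is a 1,5-electrocyclisation of a vinyldiazo compound to a 3H-pyrazole.

The new bond is C1-N8, and it closes a five-membered ring of C1, C9, C2, N4 and N8. C1-C9 drops to a single bond, C9-C2 rises to a double bond, and C2-N4 drops to a single bond. The saddle point and the minima on both sides were optimised at B3LYP-D3(BJ)/def2-SVP, and every other level named here is a single point on those geometries. How high is the barrier between the open chain and the ring, and how far does that number differ from level to level?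

Unless something else is named, barriers are counted from the reactant at its lowest located minimum and given in electronic energy, in the gas phase, at B3LYP-D3(BJ)/def2-SVP. For this ring closure, the calculation gives a 24.0 kcal/mol barrier at B3LYP-D3(BJ)/def2-SVP in the gas phase, in electronic energy, above the reactant at its lowest located minimum. The single points open with a 26.6 kcal/mol barrier at M06-2X/6-311+G(d,p)//B3LYP-D3(BJ)/def2-SVP in the gas phase, in electronic energy, above the reactant at its lowest located minimum. Next stands a 24.0 kcal/mol barrier at ωB97M-V/def2-TZVP//B3LYP-D3(BJ)/def2-SVP in the gas phase, in electronic energy, above the reactant at its lowest located minimum. The remaining two levels differ in basis set alone. One of them yields a 25.7 kcal/mol barrier at ωB97X-D/def2-SVP//B3LYP-D3(BJ)/def2-SVP in the gas phase, in electronic energy, above the reactant at its lowest located minimum. The other yields a 25.7 kcal/mol barrier at ωB97X-D/def2-TZVP//B3LYP-D3(BJ)/def2-SVP in the gas phase, in electronic energy, above the reactant at its lowest located minimum.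

Now the energy between the two ends of the path. The optimised minima have a reaction energy of -7.1 kcal/mol at B3LYP-D3(BJ)/def2-SVP in the gas phase, in electronic energy, between the reactant and the product, each at its lowest located minimum. The single points open here with a reaction energy of -13.1 kcal/mol at M06-2X/6-311+G(d,p)//B3LYP-D3(BJ)/def2-SVP in the gas phase, in electronic energy, between the reactant and the product, each at its lowest located minimum. Next stands a reaction energy of -15.6 kcal/mol at ωB97M-V/def2-TZVP//B3LYP-D3(BJ)/def2-SVP in the gas phase, in electronic energy, between the reactant and the product, each at its lowest located minimum. The pair that differ in basis set supplies a reaction energy of -13.1 kcal/mol at ωB97X-D/def2-SVP//B3LYP-D3(BJ)/def2-SVP in the gas phase, in electronic energy, between the reactant and the product, each at its lowest located minimum. Its second member supplies a reaction energy of -12.5 kcal/mol at ωB97X-D/def2-TZVP//B3LYP-D3(BJ)/def2-SVP in the gas phase, in electronic energy, between the reactant and the product, each at its lowest located minimum.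

How far does each single-point barrier stand from the barrier at the level of the geometries? Taking the levels in the order used above, in electronic energy in the gas phase, the change from B3LYP-D3(BJ)/def2-SVP to M06-2X/6-311+G(d,p)//B3LYP-D3(BJ)/def2-SVP raises the barrier, counted from the reactant at its lowest located minimum, by 2.6 kcal/mol. Next, in electronic energy in the gas phase, the change from B3LYP-D3(BJ)/def2-SVP to ωB97M-V/def2-TZVP//B3LYP-D3(BJ)/def2-SVP moves the barrier, counted from the reactant at its lowest located minimum, by 0.0 kcal/mol: the two values count as about the same. For the pair that differ in basis set, in electronic energy in the gas phase, the change from B3LYP-D3(BJ)/def2-SVP to ωB97X-D/def2-SVP//B3LYP-D3(BJ)/def2-SVP raises the barrier, counted from the reactant at its lowest located minimum, by 1.7 kcal/mol. Finally, in electronic energy in the gas phase, the change from B3LYP-D3(BJ)/def2-SVP to ωB97X-D/def2-TZVP//B3LYP-D3(BJ)/def2-SVP raises the barrier, counted from the reactant at its lowest located minimum, by 1.7 kcal/mol.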